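The ring to hold in mind is the one the six reacting atoms form at the saddle point of `FC(F)(F)[C:6]([CH:3]=[CH2:7])=[CH2:1].CN(C)C(=O)[C:9]#[CH:4]>>CN(C)C(=O)[C:9]1=[CH:4][CH2:7][CH:3]=[C:6](C(F)(F)F)[CH2:1]1`: C1, C6, C3, C7, C4, C9, going round. From the drawing, the trifluoromethyl group stands on C6 and the dimethylamide group on C9. C1 and C7 are the two methylene ends of the molecule with the trifluoromethyl group, and C4 is the alkyne carbon that carries hydrogen. C7-C4 forms and C1-C9 forms. C3-C6 rises to a double bond. C7-C3 drops to a single bond, and C6-C1 drops to a single bond. C4-C9 drops from a triple to a double bond.

The step drawn here, read from left to right, is a Diels-Alder reaction with an alkyne as the dienophile. Turning an acyl group about its bond to the alkyne carbon can give more than one saddle point, and only one of them is given here, so its barrier is not shown to be the lowest; a check of eight reactions of amide, aldehyde, trifluoromethyl ketone and diester alkynes (b3lyp-d3bj with def2-svp, up to five starts each) found two to four, the two lowest about the same in height on six, close on two.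

For later me, where the structures come from: the saddle point and the minima on both sides were optimised at B3LYP-D3(BJ)/def2-SVP, and every other level in these notes is a single point on those structures. What I want to pin down: how high is the barrier at each level, what is the reaction energy there, and how far does each barrier sit from the one at the geometry's own level? Convention for what comes next: energies are given in electronic energy at B3LYP-D3(BJ)/def2-SVP in the gas phase and a barrier is counted from the separated molecules, unless something else is named.

Start at home. The saddle point carries a 9.4 kcal/mol barrier at B3LYP-D3(BJ)/def2-SVP in the gas phase, in electronic energy, above the separated molecules. For the step as a whole, the calculation has a -70.4 kcal/mol reaction energy at B3LYP-D3(BJ)/def2-SVP in the gas phase, in electronic energy, between the separate, relaxed molecules of the two sides.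

Now the first single point, B3LYP/6-31G(d). This one yields an 18.4 kcal/mol barrier at B3LYP/6-31G(d)//B3LYP-D3(BJ)/def2-SVP in the gas phase, in electronic energy, above the separated molecules. The step as a whole comes with a -63.0 kcal/mol reaction energy at B3LYP/6-31G(d)//B3LYP-D3(BJ)/def2-SVP in the gas phase, in electronic energy, between the separate, relaxed molecules of the two sides. From B3LYP-D3(BJ)/def2-SVP to B3LYP/6-31G(d)//B3LYP-D3(BJ)/def2-SVP the barrier, counted from the separated molecules, rises by 9.0 kcal/mol; both barriers are in electronic energy in the gas phase.

Next, a different name on the same basis set: M06-2X/6-31G(d). Here the saddle point has a 12.7 kcal/mol barrier at M06-2X/6-31G(d)//B3LYP-D3(BJ)/def2-SVP in the gas phase, in electronic energy, above the separated molecules. Across the step there is a -71.8 kcal/mol reaction energy at M06-2X/6-31G(d)//B3LYP-D3(BJ)/def2-SVP in the gas phase, in electronic energy, between the separate, relaxed molecules of the two sides. From B3LYP-D3(BJ)/def2-SVP to M06-2X/6-31G(d)//B3LYP-D3(BJ)/def2-SVP the barrier, counted from the separated molecules, rises by 3.3 kcal/mol; both barriers are in electronic energy in the gas phase.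

Keeping that name and changing the basis set brings M06-2X/6-311+G(d,p). The single point there yields a 14.3 kcal/mol barrier at M06-2X/6-311+G(d,p)//B3LYP-D3(BJ)/def2-SVP in the gas phase, in electronic energy, above the separated molecules. The two ends of the step are separated by a -66.4 kcal/mol reaction energy at M06-2X/6-311+G(d,p)//B3LYP-D3(BJ)/def2-SVP in the gas phase, in electronic energy, between the separate, relaxed molecules of the two sides. From B3LYP-D3(BJ)/def2-SVP to M06-2X/6-311+G(d,p)//B3LYP-D3(BJ)/def2-SVP the barrier, counted from the separated molecules, rises by 4.9 kcal/mol; both barriers are in electronic energy in the gas phase.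

The remaining name is ωB97X-D/def2-TZVP, with a basis set of its own. The saddle point comes out with a 16.4 kcal/mol barrier at ωB97X-D/def2-TZVP//B3LYP-D3(BJ)/def2-SVP in the gas phase, in electronic energy, above the separated molecules. For the step as a whole, I note a -68.9 kcal/mol reaction energy at ωB97X-D/def2-TZVP//B3LYP-D3(BJ)/def2-SVP in the gas phase, in electronic energy, between the separate, relaxed molecules of the two sides. From B3LYP-D3(BJ)/def2-SVP to ωB97X-D/def2-TZVP//B3LYP-D3(BJ)/def2-SVP the barrier, counted from the separated molecules, rises by 7.0 kcal/mol; both barriers are in electronic energy in the gas phase.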